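`C[C:2](=O)[O:1]/[CH:5]=[C:4](/CC#N)[C:3](C)=[O:6]>>C[C:2](=O)[O:6]/[C:3](C)=[C:4](/CC#N)[CH:5]=[O:1]`

`C[Si](C)(C)O/[C:4](=[CH:5]/[O:1][C:2](C)=O)[C:3](C)=[O:6]>>C[Si](C)(C)O/[C:4]([CH:5]=[O:1])=[C:3](\C)[O:6][C:2](C)=O`

Taken from left to right as drawn, the one reaction is a 1,5-shift of an acyl group between the two oxygens of an enol ester of a 1,3-dicarbonyl compound and so is the other.

The single change between the two structures is the group on C4: a cyanomethyl group in the cyanomethyl member, a trimethylsiloxy group in the trimethylsiloxy member. On the left-hand side of each reaction stands an enol ester with a ketone beside it: O1 carries the acyl carbon C2 and is joined to C5, and C3 is the ketone carbon, with O6 as its oxygen. On the right-hand side stands an enol ester with an aldehyde beside it: C2 now sits on O6, and C5 is the aldehyde carbon, with O1 as its oxygen. The right-hand side has the new bond O6-C2, and O1-C2 is lost. Between the two sides, C3-C4 rises to a double bond and C5-O1 rises to a double bond, while O6-C3 drops to a single bond and C4-C5 drops to a single bond. On both sides the changed group sits directly on C4, an atom whose bonds change, and so next to C3 and C5. O1, O6 and C2, the atoms of the bonds that form and break, lie further off.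

Neither kind of energy has structures of its own: structures and harmonic frequencies are those of B3LYP-D3(BJ)/def2-SVP; neither the level nor the medium changes: each number is a reaction energy at B3LYP-D3(BJ)/def2-SVP in the gas phase; one definition serves both members: right-hand side less left-hand side, taken between the reactant and the product, each at its lowest located minimum; a difference of 1.0 kcal/mol or less is too close to call; above that, the lower reaction energy is the more negative or less positive one; in the zero-point-corrected energy each molecule's electronic energy is raised by the zero-point energy of its harmonic vibrations.

Taken in electronic energy, the reaction energy is 3.8 kcal/mol in the cyanomethyl member's case and 1.1 kcal/mol in the trimethylsiloxy member's; the difference comes to 2.7 kcal/mol, and the lower value belongs to the trimethylsiloxy member.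

For the reaction energy in the zero-point-corrected energy the calculation returns 3.5 kcal/mol for the cyanomethyl member and 0.8 kcal/mol for the trimethylsiloxy member, so that the trimethylsiloxy member lies 2.7 kcal/mol lower.

On paper, the trimethylsiloxy member's reaction forwards and the cyanomethyl member's backwards add up to an exchange, whose energy is the trimethylsiloxy member's reaction energy less the cyanomethyl member's.

Between electronic energy and the zero-point-corrected energy the shifts in reaction energy are -0.3 kcal/mol for the cyanomethyl member, -0.3 kcal/mol for the trimethylsiloxy member: the difference stays at -2.7 kcal/mol, the same to the tenth.

For this class the count runs over 294 pairs, which draw on 224 reactions: signs aside, the median is 0.3 kcal/mol for a reaction energy's shift and 0.1 kcal/mol for a difference's change, and 0.3 kcal/mol bounds the change in eight pairs out of ten; a lower member is named in electronic energy in 76 pairs; in the zero-point-corrected energy that member stays lower in 69, gives way in none, and the call is too close in 7; this pair is part of that count.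

If the pair is a new one of this class, take the difference in the zero-point-corrected energy to be its value in electronic energy: within 0.3 kcal/mol of that value eight times out of ten; the lower member stays the lower in 69 of 76 pairs that can be ranked; single reaction energies are shifted at least twice as much, 0.3 kcal/mol against 0.1 kcal/mol in the median; agreement between the two settings is counted; the accuracy of the harmonic treatment is a separate matter.

In this pair the difference is the same to the tenth at both settings, within the rule's 0.3 kcal/mol; in electronic energy as in the zero-point-corrected energy, the lower reaction energy belongs to the trimethylsiloxy member.

How often such an estimate holds was counted on some computed cases of the class; for further cases it may hold less often.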